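In the reactant `C/[CH:6]=[C:8](/N)[NH:3][C:9](=O)O` the nitrogen N3 carries one hydrogen and the carboxyl carbon C9, and it is bonded to C8. C8 bears an amino group and is doubly bonded to C6, which carries a methyl group and one hydrogen. In the product `[H]/[N:3]=[C:8](\N)[C@@H:6](C)[C:9](=O)O` the carboxyl group stands on C6, now a stereocentre with four single bonds, and N3 keeps its hydrogen. Setting the two drawings side by side gives the list of changes. C9-C6 forms. N3-C9 breaks. N3-C8 rises to a double bond. C8-C6 drops to a single bond. The four reacting atoms N3, C8, C6 and C9 make up a ring of four atoms at the transition state.

What would one expect from the drawings alone? The forecaster reasoned that both nitrogens on C8 push electron density toward C6, and it reasoned that the carboxyl carbon would take that density up. The forecaster thought this polar character should ease the shift. The forecaster held that a four-centre shift of a trigonal carbon would still be costly through loss of conjugation, so the barrier was expected to be high. The new carbon-carbon bond was expected to be still long at the saddle point, since the forecaster judged it to be only partly made there. The breaking bond to nitrogen was expected to be clearly stretched from an amide-like length. The forecaster argued that this bond should give up its conjugative support readily, and it reasoned that the carbon-carbon bond would gain strength slowly. The forecaster therefore expected the breaking bond to be further along in bond order than the forming one.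

How long are the two bonds at the saddle point? The calculation gives 2.08 Å for C9-C6 and 1.56 Å for N3-C9 at the transition state. For the forming bond, the forecast of 2.15 Å for C9-C6 came out 0.07 Å too long, which counts as a hit. For the breaking bond, the forecast of 1.95 Å for N3-C9 came out 0.39 Å too long.

How far has each bond come? A convention is needed here: bond orders are Wiberg bond orders in the IAO basis and charges are IAO charges, at B3LYP-D3(BJ)/def2-SVP on the data set's geometries. The calculation gives C9-C6 with a bond order of 0.41 at the transition state and N3-C9 with a bond order of 0.75. As shares of the whole change, C9-C6 has made 44% of its change in bond order, and N3-C9 has made 32% of its change in bond order. The blind forecast that N3-C9 would be further along than C9-C6 at the transition state has the numbers leaning against it: they put C9-C6 ahead, though not by enough on every measure for a firm call. The two bonds of the three-atom unit are found as N3-C8 with a bond order of 1.38 at the transition state and C8-C6 with a bond order of 1.12. Which atoms hold the charge in the four-membered ring? The calculation puts a charge of 0.55 e on C9, a charge of -0.36 e on N3 and a charge of -0.35 e on C6. On the average of the forming and breaking bonds, the two forming and breaking bonds have made 38% of their change in bond order on average. By the calculation, the saddle point is early.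

How high does this saddle point lie? For what comes next, energies are given in electronic energy at B3LYP-D3/TZVP in the gas phase, unless something else is named, and a barrier is counted from the reactant as the data set optimised it on its own. The energies are the RGD1 data set's own, at B3LYP-D3/TZVP; the set assigned the saddle point to this reaction with a trained classifier and reports no path followed from it at a DFT level; bond orders and charges are ours, at B3LYP-D3(BJ)/def2-SVP on the data set's geometries. The calculation gives a barrier of 57.9 kcal/mol in electronic energy at B3LYP-D3/TZVP in the gas phase (above the reactant as the data set optimised it on its own). On this number, the blind forecast of 38.0 kcal/mol for the barrier in electronic energy at B3LYP-D3/TZVP in the gas phase (above the reactant as the data set optimised it on its own) came out 19.9 kcal/mol too low. For the two sides the calculation gives a reaction energy of -3.1 kcal/mol in electronic energy at B3LYP-D3/TZVP in the gas phase (between the molecules of the two sides, each as the data set optimised it on its own). For the back reaction the calculation gives a reverse barrier of 61.0 kcal/mol in electronic energy at B3LYP-D3/TZVP in the gas phase (above the product as the data set optimised it on its own).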